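The bonds that have to be made in `C1CC12[CH:8]=[CH:3][CH:6]=[CH:5]2.CN(C)C(=O)[C:7]#[CH:1]>>CN(C)C(=O)[C:7]1=[CH:1][C@@H:8]2C3(CC3)[C@H:5]1[CH:6]=[CH:3]2` are C8-C1 and C5-C7. C8 and C5 are the two ends of the diene, the ring carbons on either side of the spiro carbon, and C1 and C7 are the two carbons of the alkyne. C7 carries the dimethylamide group and C1 carries a hydrogen. The spiro carbon, shared with the three-membered ring, stands between C8 and C5 and takes part in neither new bond. Nothing is drawn as breaking outright: C8-C3 and C6-C5 each drop to a single bond, C3-C6 rises to a double bond, and C1-C7 goes from a triple bond to a double bond. In the product the spiro carbon forms the one-carbon bridge of a bicyclic skeleton, and the double bonds C1-C7 and C3-C6 lie on the two remaining bridges. As drawn, from left to right, this step is a Diels-Alder reaction with an alkyne as the dienophile. Turning an acyl group about its bond to the alkyne carbon can give more than one saddle point, and only one of them is given here, so its barrier is not shown to be the lowest; a check of eight reactions of amide, aldehyde, trifluoromethyl ketone and diester alkynes (b3lyp-d3bj with def2-svp, up to five starts each) found two to four, the two lowest about the same in height on six, close on two.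

The saddle point of this step was located at B3LYP-D3(BJ)/def2-SVP, and there the reacting atoms C8, C3, C6, C5, C7 and C1 form a ring of six atoms. The minima on both sides were optimised at that level as well, and M06-2X/6-31G(d) and M06-2X/def2-TZVP enter as single points on those geometries. How high does this saddle point stand above the two separated molecules? How far does that height differ from level to level? What follows is electronic energy at B3LYP-D3(BJ)/def2-SVP in the gas phase, with each barrier counted from the separated molecules, wherever nothing else is named.

Start with the shifts, taking the levels in the order of their names. With B3LYP-D3(BJ)/def2-SVP as the reference, M06-2X/6-31G(d)//B3LYP-D3(BJ)/def2-SVP gives a barrier, counted from the separated molecules, that is 3.3 kcal/mol higher, in electronic energy in the gas phase. For the level that carries the other basis set, with B3LYP-D3(BJ)/def2-SVP as the reference, M06-2X/def2-TZVP//B3LYP-D3(BJ)/def2-SVP gives a barrier, counted from the separated molecules, that is 6.8 kcal/mol higher, in electronic energy in the gas phase. Now the heights themselves, in the same order of levels, starting from the geometry's own. On the geometries optimised at B3LYP-D3(BJ)/def2-SVP, the saddle point's and those of the minima on both sides, the barrier in electronic energy above the separated molecules in the gas phase comes to 11.9 kcal/mol at B3LYP-D3(BJ)/def2-SVP, 15.2 kcal/mol at M06-2X/6-31G(d) and 18.7 kcal/mol at M06-2X/def2-TZVP.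

What of the other end of the step, the bicyclic product set against the separated diene and alkyne? The calculation assigns the step a -33.8 kcal/mol reaction energy at B3LYP-D3(BJ)/def2-SVP in the gas phase, in electronic energy, between the separate, relaxed molecules of the two sides. The single point at the next level returns a -35.5 kcal/mol reaction energy at M06-2X/6-31G(d)//B3LYP-D3(BJ)/def2-SVP in the gas phase, in electronic energy, between the separate, relaxed molecules of the two sides. Closing the series, the step comes out with a -28.9 kcal/mol reaction energy at M06-2X/def2-TZVP//B3LYP-D3(BJ)/def2-SVP in the gas phase, in electronic energy, between the separate, relaxed molecules of the two sides.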